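Notes to self on one cycloaddition, `[CH:6]#[N+:9][NH-:2].CC/[CH:1]=[CH:8]/[N+](=O)[O-]>>CC[C@@H:1]1[CH:6]=[N:9][NH:2][C@H:8]1[N+](=O)[O-]`. Start with what the drawings show. The three-atom partner `[CH:6]#[N+:9][NH-:2]` is a chain C6, N9, N2, with a formal positive charge on N9 and a formal negative charge on N2; each end carries one hydrogen. The alkene `CC/[CH:1]=[CH:8]/[N+](=O)[O-]` has an ethyl group on C1 and a nitro group on C8. C6-C1 forms and N2-C8 forms, so the product `CC[C@@H:1]1[CH:6]=[N:9][NH:2][C@H:8]1[N+](=O)[O-]` holds a ring made of C1, C6, N9, N2 and C8. In the product the ethyl and nitro groups stand on neighbouring ring carbons.

Now the view from the structures alone. The forecaster reasoned that the chain partner is electron-rich, with its carbon end as the nucleophilic one. It reasoned that the nitro group pulls density out of the alkene and that C1 should be the electrophilic carbon. The ethyl group was expected to offset this only in part. With such a pairing the forecaster expected an easy climb. For the reaction energy, the forecaster argued that the chain partner is a high-energy species and that two pi bonds would be traded for two sigma bonds. It thought the lost conjugation between nitro group and alkene should trim the release a bit.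

Convention for everything below: energies are given in electronic energy at ωB97M-V/def2-TZVP//B3LYP-D3(BJ)/def2-SVP in the gas phase, unless something else is named, and a barrier is counted from the separated molecules. The saddle point comes out with a 4.4 kcal/mol barrier in electronic energy above the separated molecules at ωB97M-V/def2-TZVP//B3LYP-D3(BJ)/def2-SVP in the gas phase. On the height of the climb, the blind forecast of 9.0 kcal/mol for the barrier in electronic energy above the separated molecules at ωB97M-V/def2-TZVP//B3LYP-D3(BJ)/def2-SVP in the gas phase lies 4.6 kcal/mol over the calculated value. The blind forecast of -52.0 kcal/mol for the reaction energy in electronic energy between the separate, relaxed molecules of the two sides at ωB97M-V/def2-TZVP//B3LYP-D3(BJ)/def2-SVP in the gas phase lies 18.7 kcal/mol over the calculated value.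

Next, the same saddle point in other kinds of energy. With the vibrational ground level counted in, going from electronic energy to electronic energy with zero-point energy at B3LYP-D3(BJ)/def2-SVP in the gas phase raises the barrier, counted from the separated molecules, by 1.4 kcal/mol. With the thermal terms counted in as well, going from electronic energy to enthalpy at B3LYP-D3(BJ)/def2-SVP in the gas phase moves the barrier, counted from the separated molecules, by 0.8 kcal/mol, which counts as about the same. The free energy of activation is the free-energy difference between the saddle point and the reactants at a stated temperature and standard state, with thermal and entropy terms included. In that step, going from electronic energy to free energy (harmonic, 1 atm) at B3LYP-D3(BJ)/def2-SVP in the gas phase raises the barrier, counted from the separated molecules, by 13.0 kcal/mol. This leaves a 17.4 kcal/mol barrier in free energy (harmonic, 1 atm) above the separated molecules at ωB97M-V/def2-TZVP//B3LYP-D3(BJ)/def2-SVP in the gas phase. Treating the soft vibrations differently yields a 17.8 kcal/mol barrier in free energy (low modes after Grimme, 1 atm) above the separated molecules at ωB97M-V/def2-TZVP//B3LYP-D3(BJ)/def2-SVP in the gas phase. Changing the standard state, the harmonic variant ends at a 15.5 kcal/mol barrier in free energy (harmonic, 1 M) above the separated molecules at ωB97M-V/def2-TZVP//B3LYP-D3(BJ)/def2-SVP in the gas phase.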